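On seeing `[H]/N=[CH:6]\C.C[C:1]([N:2]=[C:7]=O)=[CH2:9]>>[H]/N=[C:6](\C)[C:7](=O)[N:2]=[C:1](C)[CH3:9]`, the forecaster judged that the breaking bond would set the difficulty of the step. Partner A is `[H]/N=[CH:6]\C`, which bears H6 and C6, and partner B is `[CH2:9]=[C:1](C)[N:2]=[C:7]=O`, which bears C1, N2, C7 and C9. In the drawn structures H6 sits on C6, the imine carbon of partner A, while C9 is the terminal methylene carbon of partner B and C7 is its isocyanate carbon. Two bonds form, C9-H6 and C7-C6, and one breaks, C6-H6. C7-N2 drops to a single bond, C1-N2 rises to a double bond and C9-C1 drops to a single bond. The reacting atoms form a ring of six atoms at the transition state. In the product the carbonyl carbon C7 stands between C6 and N2, and C9 has become a methyl group on C1.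

The forecaster reasoned that a carbon-hydrogen bond on a trigonal imine carbon should be strong. It reasoned that only the imine nitrogen would offer any help to C6 as the hydrogen leaves. The forecaster expected C7 to be a good electrophile and expected its bond to C6 to assist the step. Even so, the forecaster expected the cleavage of C6-H6 to fix the height of the barrier above the complex. On the position of the transition state, the forecaster argued that an exothermic step should resist a late transition state. It reasoned that the strength of the breaking bond would push the transition state away from early. The forecaster concluded that the transition state should be central, with H6 roughly midway between C6 and C9. The bonds C6-H6 and C9-H6 should then stretch to roughly equal lengths.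

With the structures read, the calculation can speak to the energy of the step. Energies are given in electronic energy at M06-2X/def2-TZVP//B3LYP-D3(BJ)/def2-SVP in the gas phase, unless something else is named, and a barrier is counted from the complex of the two partners. Distortion of the two partners is the natural place to begin: the electronic distortion energy of partner A at B3LYP-D3(BJ)/def2-SVP in the gas phase, 31.1 kcal/mol, is smaller than that of partner B, 36.0 kcal/mol. The balance of the separated partners runs as follows in the molecule pair: the 31.1 kcal/mol of electronic energy to distort partner A, the 36.0 kcal/mol of electronic energy to distort partner B and the electronic interaction energy of -24.4 kcal/mol between them add up to the barrier of 42.7 kcal/mol in electronic energy above the separated molecules at B3LYP-D3(BJ)/def2-SVP in the gas phase. From the complex of the two partners, the calculation arrives at a 54.6 kcal/mol barrier in electronic energy above the complex of the two partners at M06-2X/def2-TZVP//B3LYP-D3(BJ)/def2-SVP in the gas phase. The blind forecast of 38.0 kcal/mol for the barrier in electronic energy above the complex of the two partners at M06-2X/def2-TZVP//B3LYP-D3(BJ)/def2-SVP in the gas phase was 16.6 kcal/mol too low.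

The geometry comes next. For the bond that lands H6 on C9, the calculation has C9-H6 measuring 1.10 Å at the product end of the path and C9-H6 measuring 1.41 Å at the transition state. The forecast of 1.40 Å for C9-H6 was 0.01 Å too short, which counts as a hit. The bond that H6 leaves appears in the optimised structures as C6-H6 measuring 1.11 Å at the reactant end of the path and C6-H6 measuring 1.39 Å at the transition state. The forecast of 1.38 Å for C6-H6 was 0.01 Å too short, which counts as a hit. The new carbon-carbon bond comes out as C7-C6 measuring 1.53 Å at the product end of the path and C7-C6 measuring 2.05 Å at the transition state.

Bond orders take the question of position further. By bond order is meant the Wiberg bond order in the IAO basis, by charge the IAO charge, at B3LYP-D3(BJ)/def2-SVP. Among the bonds of the heavy-atom chain, the computed structure carries a bond order of 1.55 for C7-N2 at the transition state, a bond order of 1.38 for C1-N2 and a bond order of 1.35 for C9-C1. For the bonds that form, C9-H6 has made 46% of its change in bond order, while C7-C6 has made 40% of its change in bond order. For the bond that breaks, C6-H6 has made 52% of its change in bond order, and on average the three forming and breaking bonds stand at 46% of their change in bond order. The blind forecast that the transition state would be central holds: the saddle point is central.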